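The bonds to be made and broken are read off the drawn reaction, `C[C:3](C)=[C:7]=O.C1[CH:5]=[CH:2]1>>C[C:3]1(C)[C:7](=O)[C@@H:5]2C[C@H:2]12`. As drawn, from left to right, this step is a [2+2] cycloaddition of a ketene with an alkene to a cyclobutanone. Two bonds form, C3-C2 and C7-C5, and none breaks outright: C3-C7 drops to a single bond, and C5-C2 drops to a single bond. The ketene is dimethylketene: C3 carries two methyl groups and is doubly bonded to C7, which is also doubly bonded to the oxygen. The alkene is cyclopropene: C5 and C2 are its doubly bonded carbons, each bearing one hydrogen, and a methylene group closes its three-membered ring. The product has a new four-membered ring of C3, C7, C5 and C2, which shares C5-C2 with the three-membered ring; C7 is now a ketone carbon, and C3 a quaternary carbon. Geometries from B3LYP-D3(BJ)/def2-SVP; on them electronic energies in the gas phase, barriers from the separated molecules. From M06-2X/def2-TZVP to ωB97M-V/def2-TZVP this step's barrier goes from 19.1 kcal/mol to 19.2 kcal/mol: by +0.1 kcal/mol. Its class, 76 steps computed alike, has a median of 0.0 kcal/mol for that change, with eight of ten from -0.5 kcal/mol to +0.5 kcal/mol: this step lies inside that span. A small median move, 0.0 kcal/mol: the allowance is what to mind; for a next step computed alike expect the barrier at ωB97M-V/def2-TZVP within 0.5 kcal/mol of its barrier at M06-2X/def2-TZVP plus the class's median: it held in eight of ten or more of these steps. If nothing is added, this step's barrier at M06-2X/def2-TZVP is 0.1 kcal/mol off the one at ωB97M-V/def2-TZVP; the class's median added gives a sum of 19.1 kcal/mol, 0.1 kcal/mol away: within the allowance. This step is itself among the 76 steps counted.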